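`CC[C:4]#[C:9]CC.C[B:7](Cl)[Cl:2]`

Two bonds have to be made and one has to be broken: C4-B7 and C9-Cl2 form, and B7-Cl2 breaks. These three bonds run among four atoms, C4, C9, B7 and Cl2. The reaction as drawn is `CC[C:4]#[C:9]CC.C[B:7](Cl)[Cl:2]>>CC/[C:4](=[C:9](\CC)[Cl:2])[B:7](C)Cl`.

On the left stand two molecules. One, `CC[C:4]#[C:9]CC`, is an alkyne: C4 and C9 are the two carbons of the triple bond, and each of them carries an ethyl group. The two carbons are alike as drawn, and the labels tell them apart: C4 is the carbon that takes boron, C9 the carbon that takes Cl2. The other molecule, `C[B:7](Cl)[Cl:2]`, has three bonds at boron: B7 bears a methyl group, Cl2 and a second chlorine atom.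

On the right stands a single molecule, `CC/[C:9]([Cl:2])=[C:4](\CC)[B:7](C)Cl`. C4 and C9 are joined by a double bond in this drawing. C4 holds its ethyl group and boron; C9 holds its ethyl group and Cl2. B7 again has three bonds, to C4, to its methyl group and to the second chlorine atom. The ethyl groups, the methyl group and the second chlorine atom stay as they are drawn.

The step drawn here, read from left to right, is a haloboration of an alkyne, boron and the halogen adding to one side over four centres.

The numbers along this path need their terms. The setting, unless another is named: electronic energy, B3LYP-D3(BJ)/def2-SVP, the gas phase, with a barrier measured from the complex of the two partners. The charges are IAO charges and the bond orders are of Wiberg's kind, in the IAO basis. The path has a single stage.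

Where does the transition state lie? The transition state lies at 55% of the stretch of the path in which the bonds change. Four atoms are the ones to look at there, C4, C9, B7 and Cl2, with the three bonds that join them: once 55% of the stretch of the path in which the bonds change lies behind, the electronic energy at B3LYP-D3(BJ)/def2-SVP in the gas phase has come to 15.3 kcal/mol above the complex of the two partners; C4-B7 measures 1.66 Å (bond order 0.72), C9-Cl2 measures 2.45 Å (0.25), B7-Cl2 measures 1.99 Å (0.75).

How high is the climb to that point? The climb comes out as a barrier of 15.3 kcal/mol at B3LYP-D3(BJ)/def2-SVP in the gas phase, in electronic energy, above the complex of the two partners. Beside it stands a barrier of 16.8 kcal/mol at ωB97M-V/def2-TZVP//B3LYP-D3(BJ)/def2-SVP in the gas phase, in electronic energy, above the complex of the two partners.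

How far have the three bonds come at the transition state, taken on average and then bond by bond? The three forming and breaking bonds have made 47% of their change in bond order at the transition state, on average: by that measure (under 40% early, over 60% late) it is central; where it lies on the way, in per cent of the stretch, is another measure. At the transition state, C9-Cl2 is less advanced than C4-B7, and at the transition state, B7-Cl2 is less advanced than C4-B7.

Do the bonds change together or one after the other? Along the path C4-B7 changes before C9-Cl2, and along the path C4-B7 changes before B7-Cl2. Along the path B7-Cl2 and C9-Cl2 change together.

At which place on the stretch does each bond reach the middle of its change? C4-B7 reaches half of its change at 33% of the stretch of the path in which the bonds change, C9-Cl2 reaches half of its change at 65% of that stretch, and B7-Cl2 reaches half of its change at 64% of that stretch.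

Then C4-B7, C9-Cl2 and B7-Cl2 are the bonds to look at once more: once 100% of the stretch of the path in which the bonds change lies behind, the electronic energy at B3LYP-D3(BJ)/def2-SVP in the gas phase has come to 0.0 kcal/mol above the complex of the two partners; C4-B7 measures 1.57 Å (bond order 0.93), C9-Cl2 measures 1.83 Å (0.92), B7-Cl2 measures 2.54 Å (0.18).

From the point at 100% of that stretch the energy has 2.8 kcal/mol yet to fall to the minimum at the product end of the path. The step as a whole has a -2.8 kcal/mol reaction energy at B3LYP-D3(BJ)/def2-SVP in the gas phase, in electronic energy, between the minima at the two ends of the path.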